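`Cl[C:7]#[N+:2][O-:8].C[C@H](Br)[CH:6]=[O:4]`

Let us begin with the ring in which the bonds change: five atoms, C7, N2, O8, C6 and O4. On the board we write the whole step as `Cl[C:7]#[N+:2][O-:8].C[C@H](Br)[CH:6]=[O:4]>>C[C@H](Br)[C@H:6]1[O:8][N:2]=[C:7](Cl)[O:4]1`. As drawn, from left to right, this step is a 1,3-dipolar cycloaddition of a nitrile oxide to a carbonyl group. Partner A is `[O-:8][N+:2]#[C:7]Cl`, which bears N2, C7 and O8, and partner B is `C[C@H](Br)[CH:6]=[O:4]`, which bears O4 and C6.

Now we walk round the ring. C7-O4 forms, and O8-C6 forms. O4-C6 drops to a single bond. C7-N2 is drawn triple on the left and double on the right. N2 carries a formal positive charge and O8 a formal negative one, and the product shows neither. Chlorine stays on C7 throughout. C6 keeps its hydrogen, and the carbon next to it bears bromine and a methyl group. That neighbour is a stereocentre, and C6 becomes one in the product.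

So the questions for the board are these. How long are the new bonds at the saddle point, and how far has each come? Where does that point lie between the two ends? Which partner gives electrons? What does it cost to bend each partner into shape?

We start with geometry. The optimised saddle point has lengths of 1.98 Å for C7-O4 and 2.16 Å for O8-C6 at the transition state. To follow the bonding we need one convention: the bond orders are of Wiberg's kind, in the IAO basis and the charges are IAO charges, at B3LYP-D3(BJ)/def2-SVP. How far has each new bond come? C7-O4 stands at 27% of its change in bond order at the transition state, and O8-C6 stands at 28% of its change in bond order. At the transition state, O8-C6 and C7-O4 are about equally far along. And the old multiple bonds? The computed structure carries an O4-C6 bond order of 1.58 at the transition state and a C7-N2 bond order of 2.08. Along the path the bonds change in one stage, and this is an early transition state.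

Next we ask about the direction of electron flow. Let us compare the two frontier pairings: the gap from the HOMO of partner A to the LUMO of partner B at B3LYP-D3(BJ)/def2-SVP, 5.5 eV, is smaller than the gap from the HOMO of partner B to the LUMO of partner A at B3LYP-D3(BJ)/def2-SVP, 7.0 eV. The charges at the saddle point speak to the same question: partner A has given up 0.06 e of charge at the transition state, and partner B has taken up 0.06 e of charge at the transition state.

Now we turn to energies. Energies are given in electronic energy with zero-point energy at ωB97M-V/def2-TZVP//B3LYP-D3(BJ)/def2-SVP in the gas phase, unless something else is named, and a barrier is counted from the complex of the two partners. What does the bending cost each partner? In the calculation, the electronic distortion energy of partner B at B3LYP-D3(BJ)/def2-SVP in the gas phase, 4.4 kcal/mol, is smaller than that of partner A, 20.1 kcal/mol. Set against that cost stands an electronic interaction energy of -19.2 kcal/mol between the two distorted partners at the transition state at B3LYP-D3(BJ)/def2-SVP in the gas phase.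

How high is the climb from the complex? The calculation gives a 14.2 kcal/mol barrier in electronic energy with zero-point energy above the complex of the two partners at ωB97M-V/def2-TZVP//B3LYP-D3(BJ)/def2-SVP in the gas phase. And where does the step end? The ring closes with a reaction energy of -39.7 kcal/mol in electronic energy with zero-point energy between the minima at the two ends of the path at ωB97M-V/def2-TZVP//B3LYP-D3(BJ)/def2-SVP in the gas phase.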